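`[Rh+2:7]<-1<-2<-3<-4(<-[n:4]5c(nccc5-c5ccc(OC)c[cH:5]5)[NH:2]c5cc6c(cn[nH]6)cc5)([O:3]C(C(C)(C)C)=[O:6])<-[cH-]5[cH]1[cH]4[cH]3[cH]52`

Your organic partner is a pyrimidine that carries an aryl ring on one carbon and, on the other carbon beside N4, an amine leading to an indazole, and it sits on Rh7 through ring nitrogen N4. On the aryl ring, C5 lies beside the carbon joined to the pyrimidine, and the methoxy group stands opposite that junction. Here is the step.

`[Rh+2:7]<-1<-2<-3<-4(<-[n:4]5c(nccc5-c5ccc(OC)c[cH:5]5)[NH:2]c5cc6c(cn[nH]6)cc5)([O:3]C(C(C)(C)C)=[O:6])<-[cH-]5[cH]1[cH]4[cH]3[cH]52>>[Rh+2:7]<-1<-2<-3<-45(<-[O:3]=C([OH:6])C(C)(C)C)(<-[cH]6[cH]1[cH]2[cH-]4[cH]36)<-[n:4]1c([NH:2]c2ccc3cn[nH]c3c2)nccc1-c1[c:5]5cc(cc1)OC`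

The drawing shows a metalation of an aromatic carbon by rhodium, with the proton passed to a bound carboxylate. What sits on the metal? At the start Rh7 holds cyclopentadienyl and pivalate. The pivalate holds Rh7 through O3, and O6 is its free oxygen. Behind both energies and geometries stands OrbMol v2, a neural network potential. Though it is not drawn, at the start C5 is in contact with Rh7. In the drawing Rh7-C5 and H5-O6 form while C5-H5 breaks. The whole holds one positive charge overall, and no counterion was included. Opening the carboxylate chelate comes before this step and is not in the barrier.

The forecaster, given the kind of step, the drawing and a short note on the start but no number, took the cationic rhodium centre with its unsubstituted ring to be electrophilic and roomy. With N4 holding the aryl ring in place and C5 already touching the metal, it reasoned that little cost of approach remained, leaving the barrier mainly the price of moving H5 from C5 to O6 inside a ring-like arrangement. It rated O6 a strong base, helped by the electron-releasing tert-butyl group, and mistakenly saw the methoxy group enriching C5 for attack by the metal at the price of some crowding; that group is meta to C5, so it neither donates to that carbon by resonance nor sits beside it. It suspected that H2 hydrogen-bonded to the carboxylate at the start, stabilising the reactant and adding a little to the barrier. For the product it weighed the new metal-aryl bond in its chelate against the lost metal-carboxylate attraction, the neutral acid holding on only through its carbonyl oxygen, and it let a retained hydrogen bond offset part of that loss, which pointed to a step about level, tilted slightly uphill. At the saddle point it pictured a metal-carbon bond almost formed and H5 roughly midway between C5 and O6.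

What does the calculation give at the metal? Rh7-C5 is 2.50 Å in the starting form, 2.20 Å at the top of the barrier and 2.02 Å in the final form. The forecast of 2.17 Å for Rh7-C5 in the transition state was 0.03 Å too short. And the travelling hydrogen? In the starting form C5-H5 is 1.09 Å, at the top of the barrier 1.29 Å. The guess for C5-H5 at the saddle point, 1.35 Å, lay 0.06 Å too long. H5-O6 is 1.39 Å at the top of the barrier and 0.98 Å in the final form. The angle C5-H5-O6 measures 163° at the top of the barrier. The angle O3-Rh7-C5 is 103° at the top of the barrier. The angle N4-Rh7-C5 goes from 78° at the top of the barrier to 79° in the final form. At the top of the barrier Rh7-O3 comes to 2.07 Å; it is 2.03 Å in the starting form and 2.14 Å in the final form. What of the amine hydrogen, which stays on its nitrogen throughout? The contact H2···O3 moves from 2.0 Å in the starting form to 2.0 Å at the top of the barrier and to 2.4 Å in the final form.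

Now for the energies. OrbMol v2 was fitted to ωB97M-V/def2-TZVPD, and a small network trained at that level on like steps corrected the electronic energies. Zero-point energy is not part of the electronic energies, while a hydrogen moves in this step. Values are gas-phase electronic energy, measured from the starting form. The step takes a climb of 6.8 kcal/mol to the saddle point. The barrier rests on one initial conformer. The guess for the barrier, 12.0 kcal/mol, ended up 5.2 kcal/mol too high. And the balance of the whole step? Counted from the start, the final form is 13.5 kcal/mol lower. From there you pay 20.3 kcal/mol for the reverse step. The guess for the end minus the start, 1.0 kcal/mol, was 14.5 kcal/mol too high.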